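Which groups sit on or next to the reacting atoms? The drawn reaction settles that: `O=Cc1cccc([C:9]#[N+:7][S-:4])c1.[CH:6]#[CH:2]>>O=Cc1cccc(-[c:9]2[n:7][s:4][cH:2][cH:6]2)c1`. As drawn, from left to right, this step is a 1,3-dipolar cycloaddition of a nitrile sulfide to an alkyne.

What does the nitrile sulfide carry at its reacting atoms? Its chain of three atoms runs C9, N7, S4. C9 is joined to N7 by a triple bond and bears a benzene ring as its one substituent. N7 carries the formal positive charge and has no substituent. S4 stands at the end of the chain, carries the formal negative charge and has no substituent.

What stands one step away from C9? The benzene ring holds an aldehyde group in the meta position. One ring carbon lies between the carbon that bears C9 and the carbon that bears the aldehyde group. Neither the ring nor the aldehyde group has a bond on the list of those that change.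

What does the alkyne bring? It is the parent alkyne: C6 and C2 are joined by a triple bond, and each bears one hydrogen and nothing else.

Which bonds change? Two bonds form: C9-C6 joins the carbon end of the chain to one alkyne carbon, and S4-C2 joins the sulfur end to the other. C9-N7 and C6-C2, both drawn as triple bonds on the left, are drawn as ring bonds on the right.

What is new in the product? It holds a new five-membered ring of one sulfur, one nitrogen and three carbons, and the formal charges are gone. Within that ring, C9 bears the benzene ring, C6 and C2 each bear their hydrogen, and N7 and S4 bear no substituent.

Gas phase, electronic energies, barriers from the separated molecules; the geometries come from B3LYP-D3(BJ)/def2-SVP. The barrier of this step: 11.9 kcal/mol at B3LYP/def2-SVP; 6.2 kcal/mol at B3LYP-D3(BJ)/def2-SVP; the move, -5.7 kcal/mol. For that change the class's median is -8.1 kcal/mol over 298 steps computed alike; eight of ten lie between -10.0 kcal/mol and -6.1 kcal/mol; this step lies over the upper end of that span. For a next step of this class computed alike: add the class's median to the barrier at B3LYP/def2-SVP and allow for 2.0 kcal/mol: so near the sum came to the barrier at B3LYP-D3(BJ)/def2-SVP in eight of ten or more of these steps. For this step the sum did not come within the allowance: 3.8 kcal/mol, 2.4 kcal/mol from its barrier at B3LYP-D3(BJ)/def2-SVP.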